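What does the barrier of this step come to in two kinds of calculation, and what allowance does it give for a next step of its class? Read off the reaction as drawn, `COC(=O)c1cccc(-[n:3]2[n:9][c:6](C)[o:5][c:7]2=O)c1>>COC(=O)c1cccc([N-:3][N+:9]#[C:6]C)c1.O=[C:7]=[O:5]`, the groups at the reacting atoms are an aryl ring on N3, a methyl group on C6 and an exocyclic carbonyl oxygen on C7, while N9 and O5 carry no substituent. As drawn, from left to right, this step is a loss of carbon dioxide from a 1,3,4-oxadiazol-2(3H)-one to a nitrile imine. The aryl ring is a benzene ring with a methyl ester group meta to N3. That ester group stands away from every bond on the list of changes and appears unaltered on the right of the arrow.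

The heterocycle of `COC(=O)c1cccc(-[n:3]2[n:9][c:6](C)[o:5][c:7]2=O)c1` is a five-membered ring, closed through N3, N9, C6, O5 and C7. N3 has three neighbours: the aryl carbon, N9 and C7. C6 stands between N9 and O5 and bears the methyl group, and C7 stands between N3 and O5. Two ring bonds break in this step, C6-O5 and N3-C7, and these two cuts divide the ring into two fragments. One fragment is `O=[C:7]=[O:5]`: C7 now bears only O5 and the former carbonyl oxygen, and C7-O5 rises to a double bond. The other fragment is `C[C:6]#[N+:9][N-:3]c1cccc(C(=O)OC)c1`, an open chain of N3, N9 and C6. In it, C6-N9 is drawn as a triple bond, N9 bears a formal positive charge, and N3 bears a formal negative charge and the aryl ring. The geometries come from B3LYP-D3(BJ)/def2-SVP; the barriers, electronic energies in the gas phase, count from the reactant at its lowest located minimum. +5.4 kcal/mol: by so much this step's barrier moves from B3LYP-D3(BJ)/def2-SVP, 53.4 kcal/mol, to ωB97M-V/def2-TZVP, 58.8 kcal/mol. Eight of ten of the 35 steps of its class computed alike show a move between +5.1 kcal/mol and +6.7 kcal/mol, with a median of +5.6 kcal/mol: this step lies inside that span. For a next step of this class computed alike: add the class's median to the barrier at B3LYP-D3(BJ)/def2-SVP and allow for 1.1 kcal/mol: so near the sum came to the barrier at ωB97M-V/def2-TZVP in eight of ten or more of these steps. Tried on this step: 59.0 kcal/mol expected, 58.8 kcal/mol found at ωB97M-V/def2-TZVP: off by 0.2 kcal/mol, inside the allowance.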